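`COc1c(c2C(=O)C=C3[C@@](CC[C@]4([C@H]5[C@@](CC[C@@]43C)([C@@H](C(=O)[C@H](C)C5)O)C)C)(c2[c:7]c1OC[CH:8]=[CH2:5])C)C(O)=O`

Next to the open valence at the aryl carbon C7 sits a ring carbon bearing an allyloxy group, and the other neighbour of C7 bears a quaternary carbon with a methyl group: `COc1c(c2C(=O)C=C3[C@@](CC[C@]4([C@H]5[C@@](CC[C@@]43C)([C@@H](C(=O)[C@H](C)C5)O)C)C)(c2[c:7]c1OC[CH:8]=[CH2:5])C)C(O)=O>>C1C[C@@]2([C@@H](C[C@@H](C)C(=O)[C@H]2O)[C@@]2(CC[C@@]3(C)c4[c:7]5c(c(OC)c(C(=O)O)c4C(C=C3[C@]21C)=O)OC[C@H:8]5[CH2:5])C)C`. The allyl chain runs from the oxygen through a methylene to C8, which is double-bonded to the terminal carbon C5.

Which bonds change? C8-C7 forms and C5-C8 turns into a single bond. In the product C5 is a methylene end with an open valence. The drawing shows a closure of a five-membered ring by an aryl radical onto an allyl group.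

What barrier should the structures give? The forecaster reasoned that closures of this kind should have a small intrinsic barrier. It argued that the short tether would have to bend to bring C8 toward the direction of the radical's orbital. The forecaster expected that bending to cost something. The forecaster thought the methyl group and ring bonds beside C7 would add a further increment. The forecaster concluded that the barrier should lie above that of the unhindered parent.

How long should the forming bond be? The forecaster argued that replacing a reactive aryl radical by a more stable alkyl radical should make the transition state early. It expected an early transition state to keep C8-C7 long. It reasoned that the short tether should pull that bond somewhat closer than in an intermolecular addition.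

What does the saddle point look like? The calculation locates C8-C7 at 2.31 Å in the transition state, with a C5-C8 distance of 1.35 Å at the saddle point. For comparison, the alkene bond of the reactant appears as C5-C8 at 1.32 Å at the start of the path. The product side shows C8-C7 measuring 1.54 Å at the product end of the path and C5-C8 at 1.49 Å at the end of the path. The blind guess of 2.25 Å for C8-C7 in the transition structure is 0.06 Å shorter than the calculated value.

How high is the climb? The zero is the minimum on the reactant side, with gas-phase electronic energy. Both energies and geometries rest on a neural network potential, OrbMol v2. The closure has to surmount a 4.1 kcal/mol barrier. The blind guess of 6.0 kcal/mol for the barrier lies 1.9 kcal/mol over the calculated value. The path started from one initial conformer.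

Where does the step end? It comes out with a reaction energy of -28.9 kcal/mol between the minima at either end. The potential stands in for ωB97M-V with def2-TZVPD.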